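Bonds to make and break in `C1c2c(O)c3c(Oc4[c:9]c(c5OC(C)(C)C=Cc5c4OC3=O)OC[CH:7]=[CH2:8])c(c2OC(C)(C)C=1)CC=C(C)C>>O=C1Oc2c(Oc3c1c(O)c1c(c3CC=C(C)C)OC(C=C1)(C)C)[c:9]1[C@@H:7]([CH2:8])COc1c1c2C=CC(C)(O1)C`: C7-C9 forms, and as drawn no bond breaks outright. C8-C7 is the double bond of the allyl group in the reactant and turns into a single bond in the product. In kind, the step is a closure of a five-membered ring by an aryl radical at an allyl group.

Now what sits on the reacting atoms. C9 is a ring carbon with the unpaired electron and with no hydrogen on it. Each of its two ring neighbours carries an oxygen: one is the oxygen bridging to the rest of the polycycle, and the other is the oxygen of the allyloxy group. That second oxygen is joined through a methylene group to C7, and C8 is the terminal carbon of the alkene. Note which alkene carbon gets bonded: C7, the internal one, and C8 stays outside the new ring. In the product C8 is a methylene group with the unpaired electron, and C7 is a ring carbon with one hydrogen.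

Open questions: how close are C7 and C9 at the transition state? How much of the double bond has gone there? How high is the step, and where does it land?

The transition state has C7-C9 measuring 2.32 Å in the transition structure, alongside C8-C7 at 1.34 Å at the saddle point. For comparison, the reactant shows C8-C7 at 1.32 Å at the reactant end. The product shows C8-C7 measuring 1.48 Å in the path's last minimum, with C7-C9 of length 1.51 Å at the path's product end.

Now the height of the step: the measure is gas-phase free energy (Grimme's treatment of low modes, 298 K, 1 atm), from the minimum at the start of the path. OrbMol v2 (a neural network potential) produced both energies and geometries. The ring closure needs a barrier of 1.9 kcal/mol. As for where it lands, the step has a reaction energy that comes to -33.4 kcal/mol from one end of the path to the other. The barrier comes from a single initial conformer. The potential imitates ωB97M-V/def2-TZVPD.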